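`C[C:8](=[CH2:7])[C:4](F)=[CH2:5].c1cncc(C[CH:2]=[O:1])c1`

The ring of atoms in which the bonds change runs C5, C4, C8, C7, O1, C2 in `C[C:8](=[CH2:7])[C:4](F)=[CH2:5].c1cncc(C[CH:2]=[O:1])c1>>C[C:8]1=[C:4](F)[CH2:5][C@@H:2](Cc2cccnc2)[O:1][CH2:7]1`; at the saddle point these reacting atoms form a ring of six atoms, and the transition state is endo. The step drawn here, read from left to right, is a hetero-Diels-Alder reaction of a diene with a heterodienophile. Reading the structures: in `[CH2:7]=[C:8](C)[C:4](=[CH2:5])F`, C4 carries the fluorine and C8 the methyl group, and C5 and C7 are the methylene ends. In `[O:1]=[CH:2]Cc1cccnc1`, C2 is the aldehyde carbon, double-bonded to O1 and linked through a methylene group to the pyridine ring. C5-C2 forms and C7-O1 forms. C5-C4, C8-C7 and C2-O1 each drop to a single bond, and C4-C8 rises to a double bond, as `CC1=C(F)C[C@@H](Cc2cccnc2)OC1` shows.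

Note for later: the saddle point and the minima on both sides were optimised at B3LYP-D3(BJ)/def2-SVP, in the gas phase. Every other level here is a single point on those structures. So, open questions: how high is the barrier at the level of the optimisation, and how far does it differ at the other levels? What about the reaction energy?

One convention for everything below: energies are given in electronic energy at B3LYP-D3(BJ)/def2-SVP in the gas phase and a barrier is counted from the separated molecules, unless something else is named.

Start with the climb to the saddle point, where the calculation gives a 15.1 kcal/mol barrier in electronic energy above the separated molecules at B3LYP-D3(BJ)/def2-SVP in the gas phase. For the whole step, it has a reaction energy that comes to -29.6 kcal/mol in electronic energy between the separate, relaxed molecules of the two sides at B3LYP-D3(BJ)/def2-SVP in the gas phase.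

Now the single points, one name after another. The first one gives a 25.6 kcal/mol barrier in electronic energy above the separated molecules at B3LYP/6-31G(d)//B3LYP-D3(BJ)/def2-SVP in the gas phase. Its energy for the whole step is a reaction energy that comes to -23.7 kcal/mol in electronic energy between the separate, relaxed molecules of the two sides at B3LYP/6-31G(d)//B3LYP-D3(BJ)/def2-SVP in the gas phase. With B3LYP-D3(BJ)/def2-SVP as the reference, B3LYP/6-31G(d)//B3LYP-D3(BJ)/def2-SVP gives a barrier, counted from the separated molecules, that is 10.5 kcal/mol higher, in electronic energy in the gas phase.

Next name, small basis set first. The computed climb here is an 18.0 kcal/mol barrier in electronic energy above the separated molecules at ωB97X-D/def2-SVP//B3LYP-D3(BJ)/def2-SVP in the gas phase. Alongside it stands a reaction energy that comes to -35.2 kcal/mol in electronic energy between the separate, relaxed molecules of the two sides at ωB97X-D/def2-SVP//B3LYP-D3(BJ)/def2-SVP in the gas phase. With B3LYP-D3(BJ)/def2-SVP as the reference, ωB97X-D/def2-SVP//B3LYP-D3(BJ)/def2-SVP gives a barrier, counted from the separated molecules, that is 2.9 kcal/mol higher, in electronic energy in the gas phase.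

Same name, other basis set. This single point yields a 20.8 kcal/mol barrier in electronic energy above the separated molecules at ωB97X-D/6-311+G(d,p)//B3LYP-D3(BJ)/def2-SVP in the gas phase. For the two ends of the step, it yields a reaction energy that comes to -29.8 kcal/mol in electronic energy between the separate, relaxed molecules of the two sides at ωB97X-D/6-311+G(d,p)//B3LYP-D3(BJ)/def2-SVP in the gas phase. With B3LYP-D3(BJ)/def2-SVP as the reference, ωB97X-D/6-311+G(d,p)//B3LYP-D3(BJ)/def2-SVP gives a barrier, counted from the separated molecules, that is 5.7 kcal/mol higher, in electronic energy in the gas phase.

Last name on my list. The saddle point now sits at a 23.1 kcal/mol barrier in electronic energy above the separated molecules at M06-2X/def2-TZVP//B3LYP-D3(BJ)/def2-SVP in the gas phase. The step as a whole has a reaction energy that comes to -29.7 kcal/mol in electronic energy between the separate, relaxed molecules of the two sides at M06-2X/def2-TZVP//B3LYP-D3(BJ)/def2-SVP in the gas phase. With B3LYP-D3(BJ)/def2-SVP as the reference, M06-2X/def2-TZVP//B3LYP-D3(BJ)/def2-SVP gives a barrier, counted from the separated molecules, that is 8.0 kcal/mol higher, in electronic energy in the gas phase.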